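On seeing `C/[CH:8]=[CH:5]\OC(F)(F)F.C[C:7](=[O:2])[O:1][OH:3]>>C[C@@H:8]1[C@H:5](OC(F)(F)F)[O:3]1.C[C:7]([OH:2])=[O:1]`, the forecaster thought of O3 passing to C5 and C8 at once, with O3-O1 stretching and H3 moving from O3 over to O2. The step drawn here, read from left to right, is an epoxidation of an alkene by a peracid (the Prilezhaev reaction). Partner A is `C/[CH:8]=[CH:5]\OC(F)(F)F`, which bears C5 and C8, and partner B is `C[C:7](=[O:2])[O:1][OH:3]`, which bears O1, O2, O3, H3 and C7. Partner A carries a methyl group on C8 and a trifluoromethoxy group on C5. In partner B, O3 carries H3 and is joined to O1, O1 is joined to C7, and C7 is double-bonded to O2. As drawn, C8-O3, C5-O3 and H3-O2 form, while O3-O1 and O3-H3 break. C8-C5 and C7-O2 each drop to a single bond, and O1-C7 rises to a double bond. One product of the drawing is a three-membered ring of two carbons and one oxygen.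

The forecaster reasoned that the ether oxygen on C5 would donate its lone pair into the double bond and raise its nucleophilicity. It reasoned that this donation would drive the attack on the electrophilic oxygen, but that the trifluoromethyl group would pull density back by induction and blunt much of the effect. The forecaster judged the alkene to be somewhat more reactive than a plain dialkyl alkene and much less reactive than an ordinary alkyl enol ether. It reasoned that the barrier should lie below that of a simple alkene with the same kind of reagent. The forecaster expected O3-O1 to be stretched and still unbroken at the transition state. The forecaster expected H3 to remain bonded to O3 there and its transfer to O2 to lag. The forecaster concluded that a moderately advanced oxygen transfer and a still incipient proton shift would make the transition state central.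

The structures of the calculation come next. The transition state has a single imaginary frequency of 430i cm-1, and the path runs in one stage. The oxygen being handed over is the place to begin: the optimised path has O3-O1 at 1.43 Å at the reactant end of the path and O3-O1 at 1.85 Å at the transition state. The forecast of 1.85 Å for O3-O1 came out exactly right, which counts as a hit. The hydrogen is the next question. Its old bond appears with O3-H3 at 0.99 Å at the reactant end of the path and O3-H3 at 1.02 Å at the transition state. At the receiving oxygen, the path holds H3-O2 at 0.99 Å at the product end of the path and H3-O2 at 1.58 Å at the transition state. The forecast of 1.55 Å for H3-O2 came out 0.03 Å too short, which counts as a hit. Two bonds to carbon remain. C8-O3 at the transition state, 2.01 Å, is shorter than C5-O3, 2.11 Å. The product ring has C8-O3 at 1.46 Å at the product end of the path and C5-O3 at 1.41 Å.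

Distances give one view of each bond, and electron counts give another. For these, the bond orders are of Wiberg's kind, in the IAO basis and the charges are IAO charges, at B3LYP-D3(BJ)/def2-SVP. The bond order of C8-O3 at the transition state, 0.33, is larger than that of C5-O3, 0.27. The alkene link stands with C8-C5 with a bond order of 1.45 at the transition state, and the two bonds at C7 show C7-O2 with a bond order of 1.56 and O1-C7 with a bond order of 1.34. O3-O1 stands at 49% of its change in bond order, while C8-O3 stands at 37% of its change in bond order and C5-O3 stands at 29% of its change in bond order. At the hydrogen, H3-O2 stands at 16% of its change in bond order, and O3-H3 stands at 13% of its change in bond order. On average the several forming and breaking bonds stand at 29% of their change in bond order. The blind forecast that the transition state would be central does not hold: the transition state is early. Along the path O3-H3 lags behind O3-O1, and along the path H3-O2 and O3-H3 change together.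

The electrons can be traced as well. Between the frontier orbitals of the two molecules, the gap from the HOMO of partner A to the LUMO of partner B at B3LYP-D3(BJ)/def2-SVP, 6.6 eV, is smaller than the gap from the HOMO of partner B to the LUMO of partner A at B3LYP-D3(BJ)/def2-SVP, 7.9 eV. Across the two partners, partner A has given up 0.35 e of charge at the transition state, and partner B has taken up 0.35 e of charge at the transition state. On the oxygen O1, the path holds O1 with a charge of -0.15 e at the reactant end of the path and O1 with a charge of -0.35 e at the transition state.

Energies close the account. For them, the level is ωB97M-V/def2-TZVP//B3LYP-D3(BJ)/def2-SVP in the gas phase, the energies are given in electronic energy and a barrier is counted from the complex of the two partners, unless something else is named. The cost of reshaping the two molecules is the opening entry: the electronic distortion energy of partner A at B3LYP-D3(BJ)/def2-SVP in the gas phase, 2.1 kcal/mol, is smaller than that of partner B, 28.7 kcal/mol. Against that stands an electronic interaction energy of -17.7 kcal/mol between the two distorted partners at the transition state at B3LYP-D3(BJ)/def2-SVP in the gas phase. Over the step as a whole, the calculation gives a reaction energy of -59.3 kcal/mol at ωB97M-V/def2-TZVP//B3LYP-D3(BJ)/def2-SVP in the gas phase, in electronic energy, between the minima at the two ends of the path. Turning to the climb, level after level on the same structures (the saddle point and the minima on both sides, from B3LYP-D3(BJ)/def2-SVP), the barrier in electronic energy above the complex of the two partners in the gas phase reads 20.3 kcal/mol at B3LYP-D3(BJ)/def2-SVP, 32.6 kcal/mol at M06-2X/def2-TZVP, 21.1 kcal/mol at PBE0-D3(BJ)/def2-TZVP, 25.9 kcal/mol at ωB97X-D/6-311+G(d,p) and 28.8 kcal/mol at ωB97M-V/def2-TZVP. The blind forecast of 13.0 kcal/mol for the barrier in electronic energy above the complex of the two partners at ωB97M-V/def2-TZVP//B3LYP-D3(BJ)/def2-SVP in the gas phase came out 15.8 kcal/mol too low.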